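`O=C(Nc1ncc(Br)cc1)CSc1nn[c:6]([NH:2][C:3](=[O:1])[CH2:5]Cl)s1`

On both sides of this step we keep every atom and every bond: the thiadiazole ring, the sulfur chain out to the amide of the bromopyridine, and the chloromethyl group on C3. We write the molecule on the board: `O=C(Nc1ncc(Br)cc1)CSc1nn[c:6]([NH:2][C:3](=[O:1])[CH2:5]Cl)s1`. Our finger goes to C3-N2, which joins the carbonyl carbon to the nitrogen carrying H2 and the ring carbon C6. The step is a turn around the bond from carbon to nitrogen of an N-aryl amide. At the start C6 stands on the side of O1, and at the end H2 does. The structures and energies come from a neural network potential named OrbMol v2.

The forecaster saw the kind of step, the drawing and a short note on the start, and no number. It reasoned that the start was an extended amide with extra help, the ring sulfur next to C6 sitting close to O1 in an attractive contact and the chlorine leaning toward H2. It judged that the end gave up that contact, pressed the ring against the chloromethyl group and left the amide and ring dipoles less well aligned, and it placed the end clearly uphill, further than for a simple anilide. It traced the barrier to breaking the overlap of the N2 lone pair with the carbonyl, and it thought the electron-poor thiadiazole, already competing for that lone pair, weakened the amide bond at the start and stabilised the saddle point by taking the lone pair fully. It allowed that the electron-withdrawing chloromethyl group and the stabilised start added some height, yet it settled on a barrier somewhat below that of ordinary amides. It pictured C3-N2 losing its partial double bond at the saddle point and stretching accordingly.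

We turn to the calculation and begin on the axis. C3-N2 runs from 1.36 Å at the start to 1.45 Å at the transition state and to 1.39 Å at the end. On the axis at the transition state the forecaster gave 1.44 Å, which is 0.01 Å too short. Next we follow the turning atoms. The dihedral angle O1-C3-N2-H2 runs from about 175° through 64° at the saddle to about -5°. At the transition state the torsion O1-C3-N2-C6 comes to -69°; it is about 10° at the start and about -160° at the end. At the transition state C6 and H2 straddle the carbonyl plane and lean toward O1. The sum of the three bond angles at N2 moves from 358° through about 345° at the transition state to 356°. At the transition state C3-O1 measures 1.19 Å; it is 1.21 Å at the start and 1.21 Å at the end. C3-C5 stays at 1.51 Å throughout, and the group joined through C3-C5 turns as well. Only one of the two ways over the top was calculated. Now we write up the energies. The measure is gas-phase electronic energy, from the starting minimum. We put a 22.7 kcal/mol barrier on the board. The barrier rests on one initial conformer. On the barrier the forecaster gave 15.0 kcal/mol, which is 7.7 kcal/mol too low. OrbMol v2 imitates ωB97M-V/def2-TZVPD. Beside it we write 14.9 kcal/mol for the reverse step. The end lies 7.8 kcal/mol above the start. For end minus start the guess came to 5.0 kcal/mol, 2.8 kcal/mol too low.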